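The question: how high is the barrier of the step below at each level of theory, and how far does each level stand from the level at which the geometry was found?

At the saddle point of `C[NH:6]/[CH:4]=[C:8](/N)[C:1]#N>>C[NH:6][C:1]#N.N[C:8]#[CH:4]`, the bonds change in a ring of four atoms: N6, C4, C8 and C1. C1 is the carbon of the cyano group and is bonded to C8. C8 also carries the amino group and is double-bonded to C4, and C4 carries the methylamino group through N6. In the products the cyano group stands on N6, so N6-C1 forms, while C8-C1 and N6-C4 break. C8-C4, a double bond in the reactant as drawn, is a triple bond in the product that keeps the amino group. One molecule becomes two.

The saddle point and the minima on both sides were optimised at B3LYP-D3(BJ)/def2-SVP, and every other level is a single point on those geometries. What barrier does each level give on these structures? What reaction energy goes with each? And how far does each barrier stand from the one at the level of the geometry? The level is B3LYP-D3(BJ)/def2-SVP in the gas phase and the energies are given in electronic energy, unless something else is named; a barrier is counted from the minimum at the reactant end of the path.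

The level of the geometry gives this step an 87.0 kcal/mol barrier in electronic energy above the minimum at the reactant end of the path at B3LYP-D3(BJ)/def2-SVP in the gas phase. The first single point, with the same basis set, comes to an 87.8 kcal/mol barrier in electronic energy above the minimum at the reactant end of the path at B3LYP/def2-SVP//B3LYP-D3(BJ)/def2-SVP in the gas phase. The next single point, which changes both the functional and the basis set, comes to a 93.8 kcal/mol barrier in electronic energy above the minimum at the reactant end of the path at M06-2X/def2-TZVP//B3LYP-D3(BJ)/def2-SVP in the gas phase. The remaining single point yields a 92.3 kcal/mol barrier in electronic energy above the minimum at the reactant end of the path at ωB97M-V/def2-TZVP//B3LYP-D3(BJ)/def2-SVP in the gas phase.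

Now the reaction energies, in the same order of levels. The level of the geometry gives a reaction energy of 40.9 kcal/mol in electronic energy between the minima at the two ends of the path at B3LYP-D3(BJ)/def2-SVP in the gas phase. The first single point yields a reaction energy of 40.0 kcal/mol in electronic energy between the minima at the two ends of the path at B3LYP/def2-SVP//B3LYP-D3(BJ)/def2-SVP in the gas phase. The other two single points yield a reaction energy of 36.6 kcal/mol in electronic energy between the minima at the two ends of the path at M06-2X/def2-TZVP//B3LYP-D3(BJ)/def2-SVP in the gas phase and a reaction energy of 38.2 kcal/mol in electronic energy between the minima at the two ends of the path at ωB97M-V/def2-TZVP//B3LYP-D3(BJ)/def2-SVP in the gas phase.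

That leaves the distance of each barrier from the level of the geometry. For the first single point, going from B3LYP-D3(BJ)/def2-SVP to B3LYP/def2-SVP//B3LYP-D3(BJ)/def2-SVP, in electronic energy in the gas phase, moves the barrier, counted from the minimum at the reactant end of the path, by 0.8 kcal/mol, which counts as about the same. For the next, going from B3LYP-D3(BJ)/def2-SVP to M06-2X/def2-TZVP//B3LYP-D3(BJ)/def2-SVP, in electronic energy in the gas phase, raises the barrier, counted from the minimum at the reactant end of the path, by 6.9 kcal/mol. For the remaining one, going from B3LYP-D3(BJ)/def2-SVP to ωB97M-V/def2-TZVP//B3LYP-D3(BJ)/def2-SVP, in electronic energy in the gas phase, raises the barrier, counted from the minimum at the reactant end of the path, by 5.3 kcal/mol.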